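The methoxy member: `Br[C:9]#[N+:1][O-:6].CO/[CH:8]=[CH:2]\C>>CO[C@@H:8]1[O:6][N:1]=[C:9](Br)[C@@H:2]1C`. The ethyl member: `Br[C:9]#[N+:1][O-:6].CC/[CH:8]=[CH:2]\C>>CC[C@H:8]1[O:6][N:1]=[C:9](Br)[C@H:2]1C`.

Taken from left to right as drawn, the one reaction is a 1,3-dipolar cycloaddition of a nitrile oxide to an alkene and so is the other.

Both reactions share one left-hand molecule, the nitrile oxide `[O-:6][N+:1]#[C:9]Br`: C9 carries the bromine and is triple-bonded to N1, and N1 carries O6, with a formal plus on N1 and a formal minus on O6. The other left-hand molecule in each is an alkene, C2 double-bonded to C8, with a methyl group on C2. The right-hand side of each is one molecule, a five-membered ring of O6, N1, C9, C2 and C8. Two bonds form, C9-C2 and O6-C8. C2-C8 drops to a single bond; C9-N1, triple on the left, is double on the right; the formal charges are gone. The one change from member to member is the group on C8: a methoxy group, bonded through its oxygen, in the methoxy member, and an ethyl group, bonded through its methylene carbon, in the ethyl member. On both sides of each reaction that group sits directly on C8, an atom whose bonds change; on the right, C8 is the ring carbon bonded to O6.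

One definition serves both members: right-hand side less left-hand side, taken between the separate, relaxed molecules of the two sides; at neither level is a structure relaxed again: reactants and products stand as optimised at B3LYP-D3(BJ)/def2-SVP; neither the kind of energy nor the medium changes: each number is an electronic reaction energy in the gas phase; lower means more negative or less positive, and a lower member is named only where the two differ by more than 1.0 kcal/mol.

The methoxy member's reaction energy at B3LYP/def2-SVP amounts to -49.3 kcal/mol, the ethyl member's to -45.8 kcal/mol; the difference comes to 3.5 kcal/mol, and the lower value belongs to the methoxy member.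

At B3LYP-D3(BJ)/def2-SVP the methoxy member shows a reaction energy of -56.0 kcal/mol, the ethyl member one of -52.7 kcal/mol, so that the methoxy member lies 3.3 kcal/mol lower.

On paper, the ethyl member's reaction forwards and the methoxy member's backwards add up to an exchange, whose energy is the ethyl member's reaction energy less the methoxy member's.

Between B3LYP/def2-SVP and B3LYP-D3(BJ)/def2-SVP the shifts in reaction energy are -6.7 kcal/mol for the methoxy member, -6.9 kcal/mol for the ethyl member; with its sign, the difference is +3.5 kcal/mol before and +3.3 kcal/mol after the change, 0.2 kcal/mol apart.

For this class the count runs over 865 pairs, which draw on 961 reactions: by size, reaction energies shift by 7.4 kcal/mol in the median and differences change by 0.6 kcal/mol; eight in ten differences change by no more than 1.3 kcal/mol; a lower member is named at B3LYP/def2-SVP in 597 pairs; at B3LYP-D3(BJ)/def2-SVP that member stays lower in 528, gives way in 8, and the call is too close in 61; that count includes this pair.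

Looking ahead to the next pair of this class, the difference at B3LYP/def2-SVP serves as the estimate at B3LYP-D3(BJ)/def2-SVP, to within 1.3 kcal/mol eight times out of ten; the ranking is kept in 528 of 597 ranked pairs; for a single reaction energy the median shift is 7.4 kcal/mol, two times the difference's 0.6 kcal/mol or more; the 1.3 kcal/mol reflects how the differences scatter, not how accurate either level is.

For this pair the rule is off by 0.2 kcal/mol, a miss within the 1.3 kcal/mol that covers eight pairs in ten; the ranking is the same both times: the methoxy member lies lower at B3LYP/def2-SVP and at B3LYP-D3(BJ)/def2-SVP.

How often such an estimate holds was counted on some computed cases of the class; for further cases it may hold less often.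

For steps of this kind the more reliable ωB97M-V/def2-TZVP puts the reaction energy about 7 kcal/mol lower than B3LYP-D3(BJ)/def2-SVP does.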